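Question: how high is the barrier of the step `C[N:9](C)Cc1ccoc1.C=C[CH2:5][Cl:1]>>C=C[CH2:5][N+:9](C)(C)Cc1ccoc1.[Cl-:1]`, and what numbers can be quoted for its one saddle point?

Start with the structures. N9 carries two methyl groups and a methylene group, and it bears no formal charge on the left. That methylene group leads to a furan ring of five atoms, one of them oxygen. On the other molecule, C5 is a methylene carbon with Cl1 on it and a vinyl group next to it. On the right, N9 carries four carbon groups and a positive formal charge, while Cl1 stands alone as a chloride anion. Two neutral molecules thus become an ion pair of opposite charges. N9-C5 forms and C5-Cl1 breaks in the same step. The vinyl double bond and the furan ring are drawn alike on both sides.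

The step drawn here, read from left to right, is a Menshutkin reaction (an amine with an alkyl halide).

Four questions are open. How high is the saddle point? How far does that height move between levels of theory on one set of structures? What does the medium do to it? Where does the step end?

Unless something else is named, an energy here is an electronic energy at ωB97M-V/def2-TZVP on geometries from B3LYP-D3(BJ)/ma-def2-SVP (with p functions on hydrogen) in a conductor-like polarizable continuum model of acetonitrile, and a barrier is counted from the separated molecules; the geometries were optimised in that medium too. For the height, the calculation finds a barrier in electronic energy above the separated molecules at ωB97M-V/def2-TZVP//B3LYP-D3(BJ)/ma-def2-SVP (with p functions on hydrogen) in a conductor-like polarizable continuum model of acetonitrile that comes to 12.1 kcal/mol.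

Now for the level of theory. Keeping the structures of the saddle point and of the minima on both sides as B3LYP-D3(BJ)/ma-def2-SVP (with p functions on hydrogen) gave them, the barrier in electronic energy above the separated molecules in a conductor-like polarizable continuum model of acetonitrile is 2.8 kcal/mol at B3LYP-D3(BJ)/ma-def2-SVP (with p functions on hydrogen), 12.2 kcal/mol at M06-2X/def2-TZVP, 11.1 kcal/mol at ωB97X-D/def2-TZVP and 12.1 kcal/mol at ωB97M-V/def2-TZVP.

The medium comes next, with three of them to set side by side. Going from the gas phase to a conductor-like polarizable continuum model of dichloromethane at B3LYP-D3(BJ)/ma-def2-SVP (with p functions on hydrogen), both on the geometries optimised in a conductor-like polarizable continuum model of acetonitrile, in electronic energy, lowers the barrier, counted from the separated molecules, by 6.7 kcal/mol. For the second medium, going from the gas phase to a conductor-like polarizable continuum model of acetonitrile at B3LYP-D3(BJ)/ma-def2-SVP (with p functions on hydrogen), both on the geometries optimised in a conductor-like polarizable continuum model of acetonitrile, in electronic energy, lowers the barrier, counted from the separated molecules, by 7.6 kcal/mol. For the third, going from the gas phase to a conductor-like polarizable continuum model of water at B3LYP-D3(BJ)/ma-def2-SVP (with p functions on hydrogen), both on the geometries optimised in a conductor-like polarizable continuum model of acetonitrile, in electronic energy, lowers the barrier, counted from the separated molecules, by 7.8 kcal/mol.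

That leaves the end of the path, where the ion pair lies. The step has a reaction energy in electronic energy between the minima at the two ends of the path at ωB97M-V/def2-TZVP//B3LYP-D3(BJ)/ma-def2-SVP (with p functions on hydrogen) in a conductor-like polarizable continuum model of acetonitrile that comes to -23.3 kcal/mol. It also shows a reaction energy in electronic energy between the minima at the two ends of the path at B3LYP-D3(BJ)/ma-def2-SVP (with p functions on hydrogen) in a conductor-like polarizable continuum model of acetonitrile that comes to -27.8 kcal/mol.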